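How far along its path does the saddle point of this step lie, and does the step go with the others of its class?

Let us start at the reactant end of the path, before any bond has started to change, and keep the whole step in view as drawn: `COC(=O)[C@H]1[C@H]([N+](=O)[O-])[C@@H:4]2[N:7]=[N:2][C@@:5]1(C)[N:1]=[N:3]2>>COC(=O)[C@H]1[C@H]([N+](=O)[O-])[CH:4]=[N:7][N:2]=[C:5]1C.[N:3]#[N:1]`.

As drawn, from left to right, this step is a retro-Diels-Alder loss of dinitrogen from the bicyclic adduct of an azine and an alkene.

Read the reactant `COC(=O)[C@H]1[C@H]([N+](=O)[O-])[C@@H:4]2[N:7]=[N:2][C@@:5]1(C)[N:1]=[N:3]2` atom by atom. C4 and C5 are the two bridgeheads of the bicyclic skeleton, and three bridges of two atoms each run between them. One bridge is N7 and N2, joined by a double bond, with N7 on C4 and N2 on C5. A second bridge is N1 and N3, also joined by a double bond, with N1 on C5 and N3 on C4. The third bridge is made of two saturated carbons, each carrying one hydrogen.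

Now the groups at the reacting atoms. C5 bears a methyl group, and C4 bears a hydrogen. The carbon of the third bridge that is bonded to C4 carries the nitro group, and the carbon bonded to C5 carries the methyl ester group. As drawn, then, C4 and C5 have different substituents and different neighbours.

Which bonds change? Two bonds break, and none forms: C5-N1 breaks and N3-C4 breaks. These two cuts free the N1-N3 unit, and N1-N3 rises to a triple bond, giving dinitrogen, `N#N`.

In the remaining molecule, C5-N2 rises to a double bond, C4-N7 rises to a double bond, and N7-N2 drops to a single bond. The two bridges that remain now make up one six-membered ring, `COC(=O)[C@@H]1[C:5](C)=[N:2][N:7]=[CH:4][C@H]1[N+](=O)[O-]`. Its atoms, in order, are C4, N7, N2, C5, the ester-bearing carbon and the nitro-bearing carbon. C5 keeps its methyl group and C4 its hydrogen, and the nitro and ester groups stay on their saturated carbons.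

How far have C5-N1 and N3-C4 come at the saddle point, and how does that compare with other steps of the class?

Energies are electronic, at B3LYP-D3(BJ)/def2-SVP in the gas phase, counted from the minimum at the reactant end of the path; how far a bond has come means the share made of its change in Wiberg bond order between the path's two ends.

8.4 kcal/mol up to the saddle point, -39.1 kcal/mol from end to end of the path.

The saddle point in numbers: C5-N1 1.82 Å (bond order 0.56) and N3-C4 1.79 Å (bond order 0.59).

40%: so far, on the mean, the two breaking bonds have come at the saddle point; over 376 steps of the class, computed alike, the median is 39%, and the middle eight tenths run from 36% to 42%: this step lies inside that span.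

Of these steps the half with a reaction energy of -35.3 kcal/mol or under has its saddle points at a median of 38%, the other half at 39%: within a point of each other: in this class the two halves do not part; this step is of the more downhill half.

Three classes, computed alike and ordered by their median reaction energies, each with that median and, behind it, the median of how far the bonds have come at its saddle points: this step's own class, 376 steps: -35.3 kcal/mol, 39%; 106 steps of the kind a Wolff rearrangement: -23.2 kcal/mol, 40%; 213 steps of the kind a 1,5-shift of an acyl group between the two oxygens of an enol ester of a 1,3-dicarbonyl compound: +0.2 kcal/mol, 50%.

In this step's class the bonds have come within 3 points of the class's median in eight of ten or more of the steps: so much to allow for on a next step of the class. At the more reliable ωB97M-V/def2-TZVP the median reaction energy for the Wolff rearrangement would be about -33 kcal/mol in place of -23.2 kcal/mol.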